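Five atoms make up the ring in which the bonds change at the saddle point of this step, and we write the step out on the board so that we can walk round them: `c1ccc([CH:6]=[N+:1]=[N-:4])cc1.C[C:5]#[C:9]CC#N>>C[C:5]1=[C:9](CC#N)[N:4]=[N:1][C@@H:6]1c1ccccc1`. Starting from the left, C6 carries the phenyl ring and one hydrogen, and it is bonded to N1, which in turn is bonded to N4, the terminal nitrogen of the diazo unit. In the alkyne, C5 bears the methyl group and C9 bears the methylene that carries the cyano group. Two new bonds are needed: C6-C5 forms, and N4-C9 forms. C6-N1 drops to a single bond. C5-C9 stands as a double bond in the product, with the methyl group on C5 and the methylene on C9. As drawn, from left to right, this step is a 1,3-dipolar cycloaddition of a diazo compound to an alkyne.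

We take the structures as they stand. The saddle point and the minima on both sides were optimised at B3LYP-D3(BJ)/def2-SVP in gas phase, and each other level on our list is a single point on those geometries. That leaves two questions on the board. What does each change of level do to the barrier of this one saddle point, and in which direction? And what does the barrier come to at each level? Here the level is B3LYP-D3(BJ)/def2-SVP in the gas phase, energies are told in electronic energy and a barrier is measured from the separated molecules, save where something else is named.

We take the shifts one at a time, with the geometries untouched throughout. We start by swapping the basis set alone: in electronic energy in the gas phase, the change from B3LYP-D3(BJ)/def2-SVP to B3LYP-D3(BJ)/6-31G(d)//B3LYP-D3(BJ)/def2-SVP lowers the barrier, counted from the separated molecules, by 1.9 kcal/mol. A different basis set on the same functional comes next: in electronic energy in the gas phase, the change from B3LYP-D3(BJ)/def2-SVP to B3LYP-D3(BJ)/def2-TZVP//B3LYP-D3(BJ)/def2-SVP raises the barrier, counted from the separated molecules, by 2.2 kcal/mol. Now we replace the functional and return to the first of those two basis sets: in electronic energy in the gas phase, the change from B3LYP-D3(BJ)/def2-SVP to M06-2X/6-31G(d)//B3LYP-D3(BJ)/def2-SVP raises the barrier, counted from the separated molecules, by 2.2 kcal/mol. Keeping that functional, we change the basis set once again: in electronic energy in the gas phase, the change from B3LYP-D3(BJ)/def2-SVP to M06-2X/def2-TZVP//B3LYP-D3(BJ)/def2-SVP raises the barrier, counted from the separated molecules, by 5.7 kcal/mol. The last level keeps this basis set and brings in a third functional: in electronic energy in the gas phase, the change from B3LYP-D3(BJ)/def2-SVP to ωB97X-D/def2-TZVP//B3LYP-D3(BJ)/def2-SVP raises the barrier, counted from the separated molecules, by 5.7 kcal/mol.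

Now the barriers themselves, in the same order of levels. Our point of departure is a barrier of 12.6 kcal/mol above the separated molecules, in electronic energy at B3LYP-D3(BJ)/def2-SVP in the gas phase. The first swap of basis set brings a barrier of 10.7 kcal/mol above the separated molecules, in electronic energy at B3LYP-D3(BJ)/6-31G(d)//B3LYP-D3(BJ)/def2-SVP in the gas phase. The next basis set brings a barrier of 14.8 kcal/mol above the separated molecules, in electronic energy at B3LYP-D3(BJ)/def2-TZVP//B3LYP-D3(BJ)/def2-SVP in the gas phase. Turning to the second functional, we write down a barrier of 14.8 kcal/mol above the separated molecules, in electronic energy at M06-2X/6-31G(d)//B3LYP-D3(BJ)/def2-SVP in the gas phase. Its partner with the other basis set is a barrier of 18.3 kcal/mol above the separated molecules, in electronic energy at M06-2X/def2-TZVP//B3LYP-D3(BJ)/def2-SVP in the gas phase. For the third functional the board carries a barrier of 18.3 kcal/mol above the separated molecules, in electronic energy at ωB97X-D/def2-TZVP//B3LYP-D3(BJ)/def2-SVP in the gas phase.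

Now the reaction energies, which set the product against the two starting molecules, taken in the same order. We open with a -50.4 kcal/mol reaction energy between the separate, relaxed molecules of the two sides, in electronic energy at B3LYP-D3(BJ)/def2-SVP in the gas phase. Then comes a -54.4 kcal/mol reaction energy between the separate, relaxed molecules of the two sides, in electronic energy at B3LYP-D3(BJ)/6-31G(d)//B3LYP-D3(BJ)/def2-SVP in the gas phase. Next on the board is a -45.7 kcal/mol reaction energy between the separate, relaxed molecules of the two sides, in electronic energy at B3LYP-D3(BJ)/def2-TZVP//B3LYP-D3(BJ)/def2-SVP in the gas phase. The second functional contributes a -55.9 kcal/mol reaction energy between the separate, relaxed molecules of the two sides, in electronic energy at M06-2X/6-31G(d)//B3LYP-D3(BJ)/def2-SVP in the gas phase. Beside it we write a -48.1 kcal/mol reaction energy between the separate, relaxed molecules of the two sides, in electronic energy at M06-2X/def2-TZVP//B3LYP-D3(BJ)/def2-SVP in the gas phase. The list closes with a -52.5 kcal/mol reaction energy between the separate, relaxed molecules of the two sides, in electronic energy at ωB97X-D/def2-TZVP//B3LYP-D3(BJ)/def2-SVP in the gas phase.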